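`C[Si](C)(C)[N:2]=[N+:9]=[N-:4].C1[CH:6]=[CH:8]1>>C[Si](C)(C)[N:2]1[N:9]=[N:4][C@@H:8]2C[C@H:6]12`

`CC(C)(C)[N:2]=[N+:9]=[N-:4].C1[CH:6]=[CH:8]1>>CC(C)(C)[N:2]1[N:9]=[N:4][C@@H:8]2C[C@H:6]12`

Each of the two reactions drawn here, read from left to right, is a 1,3-dipolar cycloaddition of an azide to an alkene.

Same in both: the alkene is cyclopropene, a three-membered ring in which C6 and C8 share the double bond and one methylene carbon bridges them. Same azide chain too. N2 is double-bonded to N9, N9 carries the formal plus charge and is double-bonded to N4, and N4 sits at the end with the formal minus charge. Bond changes are shared by the two reactions. Two bonds form, N2-C6 and N4-C8, so the azide's two end atoms each attach to one alkene carbon. As drawn, no bond breaks outright. C6-C8 drops to a single bond, and N2-N9 drops to a single bond. The one change is the group on N2: the trimethylsilyl member has a silicon with three methyl groups attached to N2, and the tert-butyl member has a carbon with three methyl groups attached there. So the varied group stands directly on an atom that gains a bond. Each product has a ring of five atoms, N2, N9, N4, C8 and C6, with a double bond between N9 and N4. That ring shares C6-C8 with the three-membered ring, and N2 still carries its group.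

Two barriers that lie 1.0 kcal/mol or less apart count as too close to call; each structure is the one optimised at B3LYP-D3(BJ)/def2-SVP, whatever the level of its energy; either member's barrier starts from the separated molecules; all barriers here are electronic energies in the gas phase.

At B3LYP-D3(BJ)/def2-SVP the barrier is 10.8 kcal/mol for the trimethylsilyl member and 9.4 kcal/mol for the tert-butyl member; the tert-butyl member's is the lower by 1.4 kcal/mol.

For the trimethylsilyl member the barrier at ωB97M-V/def2-TZVP is 15.9 kcal/mol, for the tert-butyl member it is 14.6 kcal/mol, a gap of 1.3 kcal/mol with the tert-butyl member as the lower.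

The barriers move by +5.1 kcal/mol for the trimethylsilyl member and by +5.2 kcal/mol for the tert-butyl member between B3LYP-D3(BJ)/def2-SVP and ωB97M-V/def2-TZVP; taken as the tert-butyl member's barrier less the trimethylsilyl member's, the gap is -1.4 kcal/mol at B3LYP-D3(BJ)/def2-SVP and -1.3 kcal/mol at ωB97M-V/def2-TZVP, a move of 0.1 kcal/mol.

Taking the counted pairs of the class together, 490 pairs of 505 reactions, the same change of level moves a barrier by 6.2 kcal/mol in the median and a pair's gap by 0.4 kcal/mol, sizes without sign; eight of ten gaps move by 0.8 kcal/mol or less; where the gap is called at B3LYP-D3(BJ)/def2-SVP, in 278 pairs, the order holds at ωB97M-V/def2-TZVP in 240, turns in none and is too close to call in 38; the count takes in this pair too.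

If a further pair of this class is in question, what the gap is at B3LYP-D3(BJ)/def2-SVP serves as the estimate at ωB97M-V/def2-TZVP, and eight of ten stay within 0.8 kcal/mol of that; the barriers themselves move at least twice as far: 6.2 kcal/mol in the median against 0.4 kcal/mol; none of these numbers says how accurate either level is.

The gap of this pair moves by 0.1 kcal/mol, which lies within the 0.8 kcal/mol that covers eight cases of ten; the pair's order holds: the tert-butyl member has the lower barrier at B3LYP-D3(BJ)/def2-SVP and at ωB97M-V/def2-TZVP.

How often such an estimate holds was counted on some computed cases of the class; for further cases it may hold less often.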